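Bonds to make and break, by label, in `[H]/N=[C-:7]/[NH+:2]=[CH2:4].C[CH3:6]>>[H]/N=[CH:7]/[NH:2][CH2:4][CH2:6]C`: C7-H6 forms, C4-C6 forms, C6-H6 breaks. In this step, as in every member of its class, a carbon-carbon bond forms, a carbon-hydrogen bond forms, a carbon-hydrogen bond breaks and a carbon-nitrogen double bond becomes a single bond; the members are steps that start from two molecules, all from a public data set and recomputed here. For the class it counts which bonds change and which of them share an atom, nothing else in the molecules; no member has more than 9 non-hydrogen atoms.

The chain molecule `[H]/N=[C-:7]/[NH+:2]=[CH2:4]` has four heavy atoms in a row: an unlabelled nitrogen carrying one hydrogen, then C7, then N2, then C4. C7 carries no hydrogen and the formal negative charge; it is double-bonded to the unlabelled nitrogen and single-bonded to N2. N2 carries one hydrogen and the formal positive charge, and it is double-bonded to C4, a methylene end with two hydrogens. The other molecule is ethane, `C[CH3:6]`. Its two carbons are equivalent as drawn; C6 is the labelled one, with a methyl group on it and three hydrogens, H6 among them. H6 goes from C6 to C7, and C6 attaches to C4. C4-N2 drops to a single bond. New in `[H]/N=[CH:7]/[NH:2][CH2:4][CH2:6]C`: C7 bears the former H6, both formal charges are gone, N2 is a neutral nitrogen held by single bonds to C7 and C4, and C4 and C6 are two methylene groups in a new three-carbon chain that ends in the methyl group of the ethane.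

The geometries come from B3LYP-D3(BJ)/def2-SVP; the barriers, electronic energies in the gas phase, count from the separated molecules. Between B3LYP-D3(BJ)/def2-SVP and ωB97M-V/def2-TZVP this step's barrier moves by +4.4 kcal/mol: from 19.5 kcal/mol to 23.9 kcal/mol. Of its class 54 steps are computed alike: for them that move has a median of +3.3 kcal/mol, and eight of ten lie between +0.2 kcal/mol and +5.4 kcal/mol: this step lies inside that span. Take the barrier at B3LYP-D3(BJ)/def2-SVP of a next step computed alike and add the median of its class; the barrier at ωB97M-V/def2-TZVP should lie within 3.1 kcal/mol of that: of the steps counted, eight of ten or more bear that out. Left as it stands, this step's 19.5 kcal/mol at B3LYP-D3(BJ)/def2-SVP lies 4.4 kcal/mol from its barrier at ωB97M-V/def2-TZVP; the class's median added gives a sum of 22.8 kcal/mol, 1.1 kcal/mol away: within the allowance. The 54 steps counted include this step.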